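`Clc1ccc([C:9]#[N+:6][S-:4])cc1.c1cc([C:2]#[CH:5])co1`

A chlorophenyl group sits on carbon C9 of the nitrile sulfide and a furan ring on carbon C2 of the alkyne, in the reaction as drawn: `Clc1ccc([C:9]#[N+:6][S-:4])cc1.c1cc([C:2]#[CH:5])co1>>Clc1ccc(-[c:9]2[n:6][s:4][cH:5][c:2]2-c2ccoc2)cc1`. As drawn, from left to right, this step is a 1,3-dipolar cycloaddition of a nitrile sulfide to an alkyne. The nitrile sulfide `[S-:4][N+:6]#[C:9]c1ccc(Cl)cc1` offers a chain of three atoms, C9, N6 and S4. C9 is joined to N6 by a triple bond, and N6 is joined to S4 by a single bond; N6 bears a formal positive charge and S4 a formal negative charge. The benzene ring on C9 carries its chlorine para to C9, and S4 carries no further group. The alkyne `[CH:5]#[C:2]c1ccoc1` has its triple bond between C2 and C5. C2 bears the furan ring, attached at a ring carbon that is separated from the ring oxygen by one further carbon. C5 is the terminal carbon and bears one hydrogen. The two ends of the chain meet the two alkyne carbons: C9-C2 forms at the carbon with the furan ring, and S4-C5 forms at the terminal carbon. Two bonds form, and every atom of both molecules stays in the product. C9-N6 and C2-C5 each give up their triple bond. The product `Clc1ccc(-[c:9]2[n:6][s:4][cH:5][c:2]2-c2ccoc2)cc1` holds one new five-membered ring, an isothiazole made up of C9, N6, S4, C5 and C2. In it C9 bears the chlorophenyl group, C2 the furan ring, and C5 its hydrogen beside S4, and the formal charges drawn on N6 and S4 are absent. B3LYP-D3(BJ)/def2-SVP, gas phase, for energies, geometries and harmonic frequencies alike; in this class two molecules meet at the saddle point, and both barriers count from the separated molecules. Vibrations keep half a quantum each even at absolute zero: the zero-point energy; its change on the way to the saddle point goes into the barrier. 6.8 kcal/mol in electronic energy, 7.3 kcal/mol with zero-point energy: a correction of +0.5 kcal/mol. In the 337 reactions counted for this class the median correction is +0.5 kcal/mol, four in five from +0.3 kcal/mol to +0.8 kcal/mol. What to try on a further reaction of the class: add 0.5 kcal/mol, allow a margin of 0.3 kcal/mol; at least four cases in five stayed inside that. 6.8 kcal/mol plus 0.5 kcal/mol makes 7.3 kcal/mol; computed: 7.3 kcal/mol; the gap, 0.0 kcal/mol, lies inside the margin.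

How often such an estimate holds was counted on some computed cases of the class; for further cases it may hold less often.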